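For the step `CC(C)(C)/[CH:7]=[CH:1]/C(=[OH+])[C:2](F)=[CH2:4]>>CC(C)(C)[C@H:7]1[CH2:4][C+:2](F)C(O)=[CH:1]1`, what happens at C4-C7, C4-C2 and C1-C7, and how high is the barrier?

As drawn, from left to right, this step is a Nazarov cyclisation.

C4-C7 is the bond to be made: it joins the outer carbon of one carbon-carbon double bond to the outer carbon of the other. C4-C2 drops to a single bond, and C1-C7 drops to a single bond. No bond breaks outright in this step: C2 stays attached to C4, and C1 stays attached to C7.

The reactant, `[CH2:4]=[C:2](F)C(=[OH+])/[CH:1]=[CH:7]/C(C)(C)C`, is an open-chain cation, with its positive charge drawn on the oxygen of a protonated carbonyl group. The carbonyl carbon carries no label and stands between C1 and C2, so a carbon-carbon double bond lies on each side of it. On one side, C2 bears a fluorine atom and is doubly bonded to C4, a methylene end with two hydrogens. On the other side, C1 bears one hydrogen and is doubly bonded to C7, which bears one hydrogen and a tert-butyl group; this double bond is drawn trans.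

The product, `CC(C)(C)[C@@H:7]1[CH:1]=C(O)[C+:2](F)[CH2:4]1`, is new in having a five-membered carbon ring, which C4-C7 closes. C7 is now a stereocentre, drawn with one defined configuration and still bearing the tert-butyl group. C2 bears the fluorine atom and the formal positive charge. The oxygen is a neutral hydroxyl group, on a carbon that is doubly bonded to C1.

Both barriers are electronic energies in the gas phase, counted from the reactant at its lowest located minimum, on geometries from B3LYP-D3(BJ)/def2-SVP.

This step's barrier reads 21.1 kcal/mol at M06-2X/def2-TZVP and 20.2 kcal/mol at ωB97M-V/def2-TZVP, a move by -0.9 kcal/mol.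

The 73 steps of its class computed alike show -0.7 kcal/mol in the median for that change, eight of ten between -1.6 kcal/mol and -0.3 kcal/mol: this step lies inside that span.

For a next step of this class computed alike: add the class's median to the barrier at M06-2X/def2-TZVP and allow for 0.9 kcal/mol: in eight of ten or more of these steps the sum lay that near the barrier at ωB97M-V/def2-TZVP.

For this step too the sum came within the allowance: 20.4 kcal/mol, 0.2 kcal/mol from its barrier at ωB97M-V/def2-TZVP; taken as it is, the barrier at M06-2X/def2-TZVP misses that at ωB97M-V/def2-TZVP by 0.9 kcal/mol; this step is itself among the 73 steps counted.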